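What can be read off the drawing, before any calculation? In `CO[c:8]1[cH:1][cH:6]o[cH:7]1` the methoxy group stands on C8, and C8 is bonded to C7 and to C1. The ring oxygen joins C6 and C7, and these two carbons are the ones that take new bonds. C7 sits next to the methoxy-bearing C8, and C1 separates C6 from it. In `[CH2:2]=[C:9](C)[N+](=O)[O-]` the methyl and nitro groups both stand on C9, and C2 is a bare methylene end.

Which bonds must change? Two carbon-carbon bonds form, and the reacting atoms make a ring of six atoms at the transition state. C1-C8 rises to a double bond, C6-C1 drops to a single bond, C8-C7 drops to a single bond and C2-C9 drops to a single bond. The fork lies in the pairing of the ends. On the meta paths C6-C2 forms and C7-C9 forms. On the para paths C6-C9 forms and C7-C2 forms. Each pairing comes as endo and as exo. That gives four paths from one pair of molecules. Written with its labels, the endo meta path is `CO[c:8]1[cH:1][cH:6]o[cH:7]1.C[C:9]([N+](=O)[O-])=[CH2:2]>>CO[C:8]1=[CH:1][C@@H:6]2O[C@H:7]1[C@:9](C)([N+](=O)[O-])[CH2:2]2`, and the endo para path is `CO[c:8]1[cH:1][cH:6]o[cH:7]1.C[C:9]([N+](=O)[O-])=[CH2:2]>>CO[C:8]1=[CH:1][C@@H:6]2O[C@H:7]1[CH2:2][C@:9]2(C)[N+](=O)[O-]`.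

What would one guess from the structures alone? The forecaster reasoned that the methoxy group on C8 would push electron density onto C7 more strongly than onto C6. It reasoned that the nitro group would withdraw from C9 and leave C2 the poorest alkene carbon. The forecaster argued that the para paths would pair the richest diene carbon with the poorest alkene carbon, and that the meta paths would weaken that match. Para should lie clearly below meta. The forecaster thought that the nitro group would interact with the forming ring in the endo arrangement. Endo should then lie below exo in both pairs, with a smaller effect than the one between para and meta. The expected order of barriers would run endo para, exo para, endo meta, exo meta.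

Barriers are counted from the separated molecules; unless something else is named they are given in electronic energy, in the gas phase, at ωB97M-V/def2-TZVP//B3LYP-D3(BJ)/def2-SVP. On the four barriers themselves, the blind forecast that the barriers would rise in the order the endo para path, the exo para path, the endo meta path and the exo meta path holds as far as the calculation tells them apart: in rising order of the barrier in electronic energy above the separated molecules at ωB97M-V/def2-TZVP//B3LYP-D3(BJ)/def2-SVP in the gas phase: the endo para path, 10.2 kcal/mol; the endo meta path, 14.5 kcal/mol, and the exo para path, 15.1 kcal/mol, about the same; the exo meta path, 17.0 kcal/mol.

A barrier gives a height and no shape. The bond orders are of Wiberg's kind, in the IAO basis and the charges are IAO charges, at B3LYP-D3(BJ)/def2-SVP. Now, how far has each new bond come? On the endo meta path the saddle point has 1.94 Å for C6-C2 and 2.51 Å for C7-C9 at the transition state of the endo meta path. Does one bond run in front there? C6-C2 is further along than C7-C9 at the transition state of the endo meta path, and the transition state of the endo meta path is early. The exo meta path brings 1.94 Å for C6-C2 and 2.38 Å for C7-C9 at the transition state of the exo meta path. At the transition state of the exo meta path, C7-C9 is less advanced than C6-C2, and the transition state of the exo meta path is central.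

Swap the pairing and the same questions return. C7-C2 at the transition state of the endo para path, 1.92 Å, is shorter than C6-C9, 2.76 Å. C7-C2 is further along than C6-C9 at the transition state of the endo para path, and the transition state of the endo para path is early. For the remaining path, C7-C2 at the transition state of the exo para path, 1.93 Å, is shorter than C6-C9, 2.51 Å. At the transition state of the exo para path, C7-C2 is further along than C6-C9, and the transition state of the exo para path is early.

What about the charge on the methylene end? The meta paths carry -0.26 e on C2 at the transition state of the endo meta path and -0.28 e on C2 at the transition state of the exo meta path. The para paths carry -0.24 e on C2 at the transition state of the endo para path and -0.26 e on C2 at the transition state of the exo para path.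

Now set the two endo paths side by side. The endo para path is favoured over the endo meta path, of the paths computed: the barrier in electronic energy above the separated molecules at ωB97M-V/def2-TZVP//B3LYP-D3(BJ)/def2-SVP in the gas phase of the endo para path lies 4.3 kcal/mol below that of the endo meta path. Between the two para paths, the barrier in electronic energy above the separated molecules at ωB97M-V/def2-TZVP//B3LYP-D3(BJ)/def2-SVP in the gas phase of the endo para path lies 4.9 kcal/mol below that of the exo para path. The series as a whole covers a range of 6.8 kcal/mol between the lowest and the highest value of the barrier in electronic energy above the separated molecules at ωB97M-V/def2-TZVP//B3LYP-D3(BJ)/def2-SVP in the gas phase in the series.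

Do the products separate the paths as well? In the calculation, in rising order of the reaction energy in electronic energy between the separate, relaxed molecules of the two sides at ωB97M-V/def2-TZVP//B3LYP-D3(BJ)/def2-SVP in the gas phase: the endo para path, -23.3 kcal/mol; the exo para path, -22.0 kcal/mol, and the endo meta path, -21.6 kcal/mol, and the exo meta path, -21.3 kcal/mol, about the same.

A last question: how much of a barrier hangs on the method? The calculation also has an 8.1 kcal/mol barrier in electronic energy above the separated molecules at B3LYP-D3(BJ)/def2-SVP in the gas phase on the endo meta path. Beside it stands a 3.5 kcal/mol barrier in electronic energy above the separated molecules at B3LYP-D3(BJ)/def2-SVP in the gas phase on the endo para path.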